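`Fc1ccc([C:5]#[N+:1][CH2-:4])cc1.COC(=O)OC[C:3]#[CH:6]`

A para-fluorophenyl ring sits on C5 of the nitrile ylide, and the methylene end C4 carries two hydrogens; on the alkyne, C6 carries one hydrogen and C3 a methylene group bonded through oxygen to a methyl carbonate unit. The reaction as drawn is `Fc1ccc([C:5]#[N+:1][CH2-:4])cc1.COC(=O)OC[C:3]#[CH:6]>>COC(=O)OC[C:3]1=[CH:6][CH2:4][N:1]=[C:5]1c1ccc(F)cc1`. The step drawn here, read from left to right, is a 1,3-dipolar cycloaddition of a nitrile ylide to an alkyne. The nitrile ylide `[CH2-:4][N+:1]#[C:5]c1ccc(F)cc1` links its two reacting carbons through N1: a triple bond joins C5 to N1, a single bond joins N1 to C4, and the formal charges stand as plus on N1 and minus on C4. The alkyne `[CH:6]#[C:3]COC(=O)OC` is terminal, with the triple bond C3-C6 between its two reacting carbons. The product `COC(=O)OC[C:3]1=[CH:6][CH2:4][N:1]=[C:5]1c1ccc(F)cc1` is one neutral molecule that carries no formal charges. Two bonds form: C5-C3 joins the carbon bearing the fluorophenyl ring to the carbon bearing the side chain, and C4-C6 joins the methylene end to the hydrogen-bearing carbon of the alkyne. These two new bonds close a five-membered ring of C3, C6, C4, N1 and C5, with nitrogen as its one heteroatom. No bond is drawn as broken. In the ring, C3-C6 stands as a double bond where the alkyne has a triple bond, and the carbon-nitrogen triple bond of the ylide appears as a double bond, an imine unit within the ring. The two levels differ in how the energy is computed, not in the structures: the geometries are those of B3LYP-D3(BJ)/def2-SVP; the comparison is of electronic energies in the gas phase; reaction energies are differences between the separate, relaxed molecules of the two sides. This step's reaction energy reads -92.7 kcal/mol at M06-2X/def2-TZVP and -97.9 kcal/mol at ωB97M-V/def2-TZVP: a shift of -5.2 kcal/mol. Among the 296 steps counted for this class, the same change of level shifts the reaction energy by -4.8 kcal/mol in the median, by -5.7 kcal/mol to -4.2 kcal/mol in eight of ten; this step, one of those counted, lies inside that span. For a further step in this class, take 4.8 kcal/mol off its reaction energy at M06-2X/def2-TZVP to estimate the one at ωB97M-V/def2-TZVP, usually to within 0.9 kcal/mol (how far that span reaches from its median); the margin tells how well the one level can stand in for the other in this class, not how accurate either is. On this step: -92.7 kcal/mol less 4.8 kcal/mol gives -97.5 kcal/mol; the value computed at ωB97M-V/def2-TZVP is -97.9 kcal/mol; the two values lie 0.4 kcal/mol apart, inside the margin.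

How often such an estimate holds was counted on some computed cases of the class; for further cases it may hold less often.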